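The forecaster thought at once of how unwilling the dinitrogen partner should be to take part in any addition. The forecaster reasoned that its triple bond would be very strong and that its lone pairs would lie low in energy. Neither the hydrogen of the imine nor the lone pair of the imine nitrogen was expected to get much help from it. The forecaster judged that the aminomethyl group would do nothing of note for the barrier.

What has to happen can be read off the drawing, `NC/C=[N:2]\[H].[N:5]#[N:4]>>NC/C=[N:2]/[N:5]=[N:4]\[H]`. The bond N2-H2 breaks. The bond N4-H2 forms, and N5-N2 forms as well. No atom leaves, and the reacting atoms N2, H2, N4 and N5 make up a ring of four atoms at the transition state.

How high would the climb be? The forecaster expected a strongly uphill step through a four-membered ring with poor overlap for the shifting hydrogen, so a very high barrier should result.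

Where on the path would the saddle point lie? The forecaster reasoned that an uphill step should have a transition state like the product. The hydrogen was expected to be mostly transferred, with its old bond stretched and its new bond already fairly short.

Now to the calculation, and to names for the two molecules: partner A is `[H]/[N:2]=C\CN`, which bears N2 and H2, and partner B is `[N:5]#[N:4]`, which bears N4 and N5.

The geometry comes before any energy. For the new bond to hydrogen, the optimised saddle point has N4-H2 measuring 1.15 Å at the transition state, against N4-H2 measuring 1.05 Å at the product end of the path. On this length, the blind forecast of 1.25 Å for N4-H2 at the transition state is 0.10 Å longer than the calculated value and counts as a hit.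

The old bond to hydrogen is the next thing to ask about. It starts with N2-H2 measuring 1.03 Å at the reactant end of the path, and the saddle point shows N2-H2 measuring 1.65 Å at the transition state. The forecast of 1.40 Å for N2-H2 is 0.25 Å shorter than the calculated value.

The remaining contact is the one between the two molecules' nitrogen atoms. The computed structure has N5-N2 measuring 2.00 Å, and the path ends with N5-N2 measuring 1.43 Å at the product end of the path.

How far have the bonds come by another yardstick? Here charges are IAO charges and bond orders are Wiberg bond orders in the IAO basis, at B3LYP-D3(BJ)/def2-SVP. By that count N4-H2 has made 71% of its change in bond order at the transition state, and N2-H2 has made 72% of its change in bond order. For the nitrogen-nitrogen contact, N5-N2 has made 55% of its change in bond order. Over all of them, the three forming and breaking bonds have made 66% of their change in bond order on average. As to the place of the saddle point on the path, the blind forecast that the transition state would be late holds: the transition state is late.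

What does it cost each molecule to reach that shape? A convention is needed before any energy is named: what follows is electronic energy at ωB97M-V/def2-TZVP on geometries from B3LYP-D3(BJ)/def2-SVP in the gas phase wherever nothing else is named, with each barrier counted from the separated molecules. Split into its parts, the 95.7 kcal/mol of electronic energy to distort partner A, the 5.9 kcal/mol of electronic energy to distort partner B and the electronic interaction energy of -19.8 kcal/mol between them add up to the barrier of 81.8 kcal/mol in electronic energy above the separated molecules at B3LYP-D3(BJ)/def2-SVP in the gas phase.

How high, finally, is the barrier at the other levels? A single-point energy on the same geometry yields a 95.0 kcal/mol barrier in electronic energy above the separated molecules at M06-2X/def2-TZVP//B3LYP-D3(BJ)/def2-SVP in the gas phase. The calculation also finds a 93.4 kcal/mol barrier in electronic energy above the separated molecules at ωB97M-V/def2-TZVP//B3LYP-D3(BJ)/def2-SVP in the gas phase. Set beside that number, the blind forecast of 75.0 kcal/mol for the barrier in electronic energy above the separated molecules at ωB97M-V/def2-TZVP//B3LYP-D3(BJ)/def2-SVP in the gas phase lies 18.4 kcal/mol under the calculated value.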